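The question is which bonds change between which labelled atoms in the step `CC(C)O[C:3]1=[CH:4][C@@:5](C)([C:9](C)=O)[CH:6]=[CH:8]1>>CC(C)O[C:3]1=[CH:8][CH:6]=[C:5](C)[C@@H:4]1[C:9](C)=O`, and what barrier the calculation gives for it. C5, the one saturated ring carbon of the reactant, bears a methyl group and an acetyl group, and the carbonyl carbon of that acetyl group is C9. The ring neighbour C4 carries one hydrogen and is double-bonded to C3, and C3 bears the isopropoxy group through its oxygen. The ring neighbour C6 carries one hydrogen and is double-bonded to C8, which carries one hydrogen as well. The step drawn here, read from left to right, is a [1,5]-sigmatropic shift of an acyl group around a cyclopentadiene ring. The reactant `C[C:9](=O)[C@@:5]1(C)[CH:6]=[CH:8][C:3](OC(C)C)=[CH:4]1` is a ring of five carbon atoms with two ring double bonds, C3-C4 and C6-C8, joined through the single bond C3-C8. In the step, C9-C5 breaks and C9-C4 forms: the acetyl group leaves C5 and is bound at C4, the ring neighbour on the side of C3. C9 keeps its methyl group and its carbonyl oxygen, and no hydrogen changes its carbon. In the ring, C4-C3 drops to a single bond and C8-C6 drops to a single bond, while C5-C6 rises to a double bond and C3-C8 rises to a double bond. In the product `C[C:9](=O)[C@H:4]1[C:5](C)=[CH:6][CH:8]=[C:3]1OC(C)C`, C4 is the saturated ring carbon, bearing one hydrogen and the acetyl group, and C5 bears the methyl group alone. Each drawn structure has one stereocentre: C5 in the reactant, C4 in the product. Geometries from B3LYP-D3(BJ)/def2-SVP; on them electronic energies in the gas phase, barriers from the reactant at its lowest located minimum. At B3LYP-D3(BJ)/def2-SVP this step's barrier is 27.5 kcal/mol, at B3LYP-D3(BJ)/def2-TZVP 28.7 kcal/mol: a move by +1.2 kcal/mol. Eight of ten of the 136 steps of its class computed alike show a move between -0.4 kcal/mol and +0.8 kcal/mol, with a median of +0.3 kcal/mol: this step lies over the upper end of that span. Between B3LYP-D3(BJ)/def2-SVP and B3LYP-D3(BJ)/def2-TZVP the class's median move is small, +0.3 kcal/mol: on a next step of this class computed alike it is the allowance that counts: 0.7 kcal/mol around the barrier at B3LYP-D3(BJ)/def2-SVP with the median added, as in eight of ten or more of these steps. On this step itself 27.5 kcal/mol with the median added gives 27.8 kcal/mol, 0.9 kcal/mol from the 28.7 kcal/mol at B3LYP-D3(BJ)/def2-TZVP: outside that allowance; taken as it is, the barrier at B3LYP-D3(BJ)/def2-SVP misses that at B3LYP-D3(BJ)/def2-TZVP by 1.2 kcal/mol; this step is one of the 136 steps counted.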